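Start with the drawing: `C[C:8]#[N+:9][N-:5]c1ccc(F)cc1.[CH2:4]=[O:2]>>C[C:8]1=[N:9][N:5](c2ccc(F)cc2)[CH2:4][O:2]1`. A methyl group sits on C8, and a phenyl ring bearing fluorine sits on N5. N9, between them, carries no group. On the other side, C4 bears two hydrogens, and O2 is bonded to C4 alone. As drawn, from left to right, this step is a 1,3-dipolar cycloaddition of a nitrile imine to a carbonyl group. Partner A is `C[C:8]#[N+:9][N-:5]c1ccc(F)cc1`, which bears N5, C8 and N9, and partner B is `[CH2:4]=[O:2]`, which bears O2 and C4.

Which bonds have to form? You need two, C8-O2 and N5-C4, and a ring of five atoms closes in the product. What else can you read off the drawing? O2-C4 drops to a single bond, and C8-N9, triple on the left, stands double on the right. That leaves you with some open questions. Does the path stop at an intermediate? How far has each new bond come at the saddle point? Where does that point lie between the two ends, and how high is it?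

On the path itself, the path runs in one stage. The optimised structure at the top has C8-O2 at 2.15 Å and N5-C4 at 2.16 Å at the transition state, and it carries a single imaginary frequency of 305i cm-1. How far have the new bonds come? By bond order is meant the Wiberg bond order in the IAO basis, by charge the IAO charge, at B3LYP-D3(BJ)/def2-SVP. Here you find C8-O2 with a bond order of 0.20 at the transition state and N5-C4 with a bond order of 0.32. C8-O2 has made 19% of its change in bond order, and N5-C4 has made 30% of its change in bond order. The two forming bonds have made 24% of their change in bond order on average, with a synchronicity of 0.78 at the transition state. And the bonds already present? The same structure has C8-N9 with a bond order of 2.21 at the transition state, O2-C4 with a bond order of 1.65 and N9-N5 with a bond order of 1.28. The saddle point is early.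

Now for the energies. Here the level is ωB97M-V/def2-TZVP//B3LYP-D3(BJ)/def2-SVP in the gas phase, energies are told in free energy (low modes after Grimme, 1 atm) and a barrier is measured from the separated molecules, save where something else is named. What does it cost to bend each partner into shape? The electronic distortion energy of partner A at B3LYP-D3(BJ)/def2-SVP in the gas phase, 13.6 kcal/mol, is larger than that of partner B, 3.7 kcal/mol. Next comes an electronic interaction energy of -19.8 kcal/mol between the two distorted partners at the transition state at B3LYP-D3(BJ)/def2-SVP in the gas phase. How high is the climb? The calculation gives a barrier of 11.7 kcal/mol above the separated molecules, in free energy (low modes after Grimme, 1 atm) at ωB97M-V/def2-TZVP//B3LYP-D3(BJ)/def2-SVP in the gas phase. And where does the step end? It ends with a -44.3 kcal/mol reaction energy between the separate, relaxed molecules of the two sides, in free energy (low modes after Grimme, 1 atm) at ωB97M-V/def2-TZVP//B3LYP-D3(BJ)/def2-SVP in the gas phase.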